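The acetoxy member: `CC(=O)O[C:3]1=[CH:8][CH2:5]S[CH2:1]1>>CC(=O)O[c:3]1[cH:8][cH:5]s[cH:1]1.[H][H]`. The ethyl member: `CC[C:3]1=[CH:8][CH2:5]S[CH2:1]1>>CC[c:3]1[cH:8][cH:5]s[cH:1]1.[H][H]`.

The two reactions shown share their class: either one, taken from left to right as drawn, is a loss of dihydrogen from a five-membered ring (a 1,4-elimination across the ring).

One group is swapped between the two structures: C3 carries an acetoxy group in the acetoxy member and an ethyl group in the ethyl member. Left-hand side, for each member: one molecule, a ring of sulfur and four carbons, with H5 on C5 and H1 on C1, and both of those carbons bonded to sulfur. Right-hand side: two molecules, the thiophene carrying the same group, and dihydrogen. New on the right: the H5-H1 bond. Gone: H5-C5 and C1-H1. In the ring, C5-C8 rises to a double bond, C3-C1 rises to a double bond, and C8-C3 drops to a single bond. Position of the group, the same on both sides: it stands on C3, an atom whose ring bonds change, next to C1, which gives up H1. From C5 it is two ring bonds away, via C8.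

Lower means more negative or less positive, and a lower member is named only where the two differ by more than 1.0 kcal/mol; at neither level is a structure relaxed again: reactants and products stand as optimised at B3LYP-D3(BJ)/def2-SVP; the four reaction energies are electronic energies, computed for the gas phase; one definition serves both members: right-hand side less left-hand side, taken between the separate, relaxed molecules of the two sides.

The acetoxy member's reaction energy at B3LYP-D3(BJ)/def2-SVP amounts to 18.0 kcal/mol, the ethyl member's to 16.4 kcal/mol; the two differ by 1.6 kcal/mol, with the ethyl member the lower.

The acetoxy member has a reaction energy of 18.5 kcal/mol at ωB97M-V/def2-TZVP, the ethyl member one of 16.7 kcal/mol: a difference of 1.8 kcal/mol, and the ethyl member lies lower.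

Subtracting the acetoxy member's reaction energy from the ethyl member's gives the energy of a formal exchange: the ethyl member's reaction forwards, the acetoxy member's backwards.

Putting ωB97M-V/def2-TZVP in place of B3LYP-D3(BJ)/def2-SVP shifts the acetoxy member's reaction energy by +0.5 kcal/mol and the ethyl member's by +0.3 kcal/mol; the difference between the two changes by 0.2 kcal/mol, from -1.6 kcal/mol to -1.8 kcal/mol.

Within the class (213 counted pairs from 178 reactions), a reaction energy shifts by 1.5 kcal/mol in the median, a difference by 0.1 kcal/mol (sizes only); eight in ten differences change by 0.3 kcal/mol at most; of 88 pairs with a lower member at B3LYP-D3(BJ)/def2-SVP, that member is still the lower at ωB97M-V/def2-TZVP in 83, the other one in none, and the call is too close in 5; this pair was itself counted.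

In the case of one more pair from this class, carry the difference at B3LYP-D3(BJ)/def2-SVP over unchanged; eight times out of ten the difference at ωB97M-V/def2-TZVP lies within 0.3 kcal/mol of that; the ranking is kept in 83 of 88 ranked pairs; single reaction energies are shifted at least twice as much, 1.5 kcal/mol against 0.1 kcal/mol in the median; whether either level is right in itself, these counts do not say.

Held against that rule, this pair's difference changes by 0.2 kcal/mol, within the rule's 0.3 kcal/mol; the ethyl member stays the lower member, at B3LYP-D3(BJ)/def2-SVP and at ωB97M-V/def2-TZVP.

How often such an estimate holds was counted on some computed cases of the class; for further cases it may hold less often.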